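`CO[c:6]1[cH:5][cH:9]o[cH:1]1.c1ccc([N:4]=[O:7])cc1`

The methoxy group sits on C6, right next to C1, and the phenyl group sits on N4, which is double-bonded to O7: that much we read straight off the board, `CO[c:6]1[cH:5][cH:9]o[cH:1]1.c1ccc([N:4]=[O:7])cc1>>CO[C:6]1=[CH:5][C@@H:9]2O[C@H:1]1[N:4](c1ccccc1)[O:7]2`. Both C1 and C9 carry a hydrogen, and both are bonded to the ring oxygen of the five-membered ring. Two bonds form, C1-N4 and C9-O7. In the product, the ring oxygen bridges C1 and C9, O7 and N4 stay bonded to each other, and the methoxy group remains on C6. Reading the two drawings side by side, we see that N4-O7 drops to a single bond, C1-C6 and C5-C9 each drop to a single bond, and C6-C5 rises to a double bond.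

As drawn, from left to right, this step is a hetero-Diels-Alder reaction of a diene with a heterodienophile.

So we have two open questions on the board. How high is the saddle point of this step, and where do the two sides stand relative to each other? And what value does each further level give for the same structures?

The saddle point and the minima on both sides were optimised at B3LYP-D3(BJ)/def2-SVP, and each further level is a single point on those structures. Here the level is B3LYP-D3(BJ)/def2-SVP in the gas phase, energies are told in electronic energy and a barrier is measured from the separated molecules, save where something else is named. This step's numbers are for its exo transition state. For the step as drawn, the calculation finds a barrier of 12.3 kcal/mol in electronic energy above the separated molecules at B3LYP-D3(BJ)/def2-SVP in the gas phase. Between the two sides stands a reaction energy of -8.6 kcal/mol in electronic energy between the separate, relaxed molecules of the two sides at B3LYP-D3(BJ)/def2-SVP in the gas phase.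

We begin the other levels with PBE0-D3(BJ)/def2-TZVP, which brings a new functional and a new basis set. What does the saddle point cost now? This single point yields a barrier of 12.4 kcal/mol in electronic energy above the separated molecules at PBE0-D3(BJ)/def2-TZVP//B3LYP-D3(BJ)/def2-SVP in the gas phase. From B3LYP-D3(BJ)/def2-SVP to PBE0-D3(BJ)/def2-TZVP//B3LYP-D3(BJ)/def2-SVP the barrier, counted from the separated molecules, moves by 0.1 kcal/mol: the two values count as about the same; both barriers are in electronic energy in the gas phase. For the two sides of the step we get a reaction energy of -12.5 kcal/mol in electronic energy between the separate, relaxed molecules of the two sides at PBE0-D3(BJ)/def2-TZVP//B3LYP-D3(BJ)/def2-SVP in the gas phase.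

Now we keep that basis set and change the functional. We ask the same two questions of this next level. Its saddle point carries a barrier of 17.3 kcal/mol in electronic energy above the separated molecules at ωB97M-V/def2-TZVP//B3LYP-D3(BJ)/def2-SVP in the gas phase. From B3LYP-D3(BJ)/def2-SVP to ωB97M-V/def2-TZVP//B3LYP-D3(BJ)/def2-SVP the barrier, counted from the separated molecules, rises by 5.0 kcal/mol; both barriers are in electronic energy in the gas phase. The two sides are separated by a reaction energy of -11.9 kcal/mol in electronic energy between the separate, relaxed molecules of the two sides at ωB97M-V/def2-TZVP//B3LYP-D3(BJ)/def2-SVP in the gas phase.

The last level on our board brings another functional and another basis set. What value does it give for the same saddle point? Its single point has a barrier of 17.0 kcal/mol in electronic energy above the separated molecules at ωB97X-D/6-311+G(d,p)//B3LYP-D3(BJ)/def2-SVP in the gas phase. From B3LYP-D3(BJ)/def2-SVP to ωB97X-D/6-311+G(d,p)//B3LYP-D3(BJ)/def2-SVP the barrier, counted from the separated molecules, rises by 4.7 kcal/mol; both barriers are in electronic energy in the gas phase. Between the two sides of the step, this single point places a reaction energy of -9.3 kcal/mol in electronic energy between the separate, relaxed molecules of the two sides at ωB97X-D/6-311+G(d,p)//B3LYP-D3(BJ)/def2-SVP in the gas phase.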